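Start with what is drawn. The reactant `N#Cc1cccc([C@@H:6]2[CH2:8][C:3](=O)[O:4]2)c1` holds a four-membered ring made of C6, C8, C3 and O4. C6 is a ring carbon that bears the benzene ring, and that benzene ring carries a cyano group at the position meta to C6. C8 is a plain methylene. C3 is the carbonyl carbon, with its outer oxygen, and O4 is the ring oxygen that links C3 back to C6.

The products are `[CH2:8]=[CH:6]c1cccc(C#N)c1` and `O=[C:3]=[O:4]`. To get there the ring has to come apart along two opposite edges. C8-C3 breaks and C6-O4 breaks. C8-C6 rises to a double bond and becomes the vinyl group on the arene. O4-C3 rises to a double bond, which gives carbon dioxide.

How high is the climb to that saddle point, and which figure is meant when somebody quotes the barrier? A convention comes before any value: barriers are counted from the reactant at its lowest located minimum; unless something else is named they are given in electronic energy, in the gas phase, at ωB97M-V/def2-TZVP//B3LYP-D3(BJ)/def2-SVP. Under that convention the ring opening shows a barrier of 40.9 kcal/mol in electronic energy above the reactant at its lowest located minimum at ωB97M-V/def2-TZVP//B3LYP-D3(BJ)/def2-SVP in the gas phase.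

From where is this counted? The molecule reacts alone, yet the path has its own starting minimum, and counting from it the calculation finds a barrier of 40.9 kcal/mol in electronic energy above the minimum at the reactant end of the path at ωB97M-V/def2-TZVP//B3LYP-D3(BJ)/def2-SVP in the gas phase.

Next comes the kind of energy. Zero-point energy is the vibrational energy that a molecule keeps even in its lowest vibrational state. With it included, the computed value is a barrier of 38.5 kcal/mol in electronic energy with zero-point energy above the reactant at its lowest located minimum at ωB97M-V/def2-TZVP//B3LYP-D3(BJ)/def2-SVP in the gas phase. For the thermal step beyond that, going from electronic energy to enthalpy at B3LYP-D3(BJ)/def2-SVP in the gas phase lowers the barrier, counted from the reactant at its lowest located minimum, by 2.1 kcal/mol. The figure a chemist usually wants is the free energy, and here the saddle point stands at a barrier of 38.1 kcal/mol in free energy (harmonic, 1 atm) above the reactant at its lowest located minimum at ωB97M-V/def2-TZVP//B3LYP-D3(BJ)/def2-SVP in the gas phase. What happens when the soft vibrations are handled differently? That treatment leads to a barrier of 38.2 kcal/mol in free energy (low modes after Grimme, 1 atm) above the reactant at its lowest located minimum at ωB97M-V/def2-TZVP//B3LYP-D3(BJ)/def2-SVP in the gas phase. And with the other standard state? There the result is a barrier of 38.2 kcal/mol in free energy (low modes after Grimme, 1 M) above the reactant at its lowest located minimum at ωB97M-V/def2-TZVP//B3LYP-D3(BJ)/def2-SVP in the gas phase.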